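`C[N+:6](C)([CH2:8][CH3:1])[CH-:2][c:3]1ccccc1Cl`

Marking up the drawing, I find one bond to make and two to break: H1-C2 forms, while H1-C1 and C8-N6 break. The reaction as drawn is `C[N+:6](C)([CH2:8][CH3:1])[CH-:2][c:3]1ccccc1Cl>>[CH2:1]=[CH2:8].C[N:6](C)[CH2:2][c:3]1ccccc1Cl`.

The starting material, `[CH3:1][CH2:8][N+:6](C)(C)[CH-:2][c:3]1ccccc1Cl`, has a nitrogen, N6, with a formal positive charge. N6 carries two methyl groups, an ethyl group joined through C8, and the carbon C2. C2 bears the formal negative charge and is joined to C3 of a benzene ring, with a chlorine on the neighbouring ring carbon. The ethyl group ends in C1, and H1 is one of the hydrogens on C1. Two molecules come out of the step: the alkene `[CH2:1]=[CH2:8]`, in which C1 and C8 are joined by a double bond, and the tertiary amine `C[N:6](C)[CH2:2][c:3]1ccccc1Cl`, in which N6 keeps its two methyl groups and C2, and C2 holds the former H1. The step drawn here, read from left to right, is an alpha',beta elimination of a free ammonium ylide over five centres, the ylide carbon taking the beta hydrogen, giving an alkene and a tertiary amine.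

So H1 has to cross from C1 to C2 while N6 lets go of C8. To follow this along the path, two conventions come in. By bond order is meant the Wiberg bond order in the IAO basis, by charge the IAO charge. For the energies, barriers are counted from the minimum at the reactant end of the path; unless something else is named they are given in electronic energy, in the gas phase, at B3LYP-D3(BJ)/def2-SVP.

Take the bonds at N6 and at H1, with its two carbons C1 and C2: at 50% of the stretch of the path in which the bonds change the electronic energy at B3LYP-D3(BJ)/def2-SVP in the gas phase is 9.7 kcal/mol above the minimum at the reactant end of the path, with H1-C2 at 1.77 Å (bond order 0.19), H1-C1 at 1.18 Å (0.74), C8-N6 at 2.21 Å (0.35). Where does the transition state lie? The transition state lies at 55% of the stretch of the path in which the bonds change. Judged by how far the bond changes have come at the transition state, 41% on average (under 40% early, over 60% late), the transition state is central; the per cent of the stretch says where it lies on the way, which is another measure. In the calculation the climb to that transition state comes out as a barrier of 9.9 kcal/mol in electronic energy above the minimum at the reactant end of the path at B3LYP-D3(BJ)/def2-SVP in the gas phase, and beside it stands a barrier of 19.8 kcal/mol in electronic energy above the minimum at the reactant end of the path at ωB97M-V/def2-TZVP//B3LYP-D3(BJ)/def2-SVP in the gas phase.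

How do C8-N6 and H1-C2 stand against each other at the transition state? C8-N6 is further along than H1-C2 at the transition state. And do H1-C1 and H1-C2 change together or one after the other? Along the path H1-C1 and H1-C2 change together. What of C8-N6 against H1-C1 along the path? Along the path C8-N6 changes before H1-C1. Along the path the bonds change in one stage.

Now look again at H1, on C1 and C2, and at the bond from N6 to C8: at 76% of the stretch of the path in which the bonds change the electronic energy at B3LYP-D3(BJ)/def2-SVP in the gas phase is 5.6 kcal/mol below the minimum at the reactant end of the path, with H1-C2 at 1.13 Å (bond order 0.80), H1-C1 at 1.78 Å (0.11), C8-N6 at 2.33 Å (0.13). At 76% of that stretch the path is not yet at its end: the energy there lies 24.5 kcal/mol above the minimum at the product end of the path. The step has a reaction energy of -30.1 kcal/mol in electronic energy between the minima at the two ends of the path at B3LYP-D3(BJ)/def2-SVP in the gas phase.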